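Question: how does `CNCNOC=O` break up into `C=[NH+][O-]` and `CNC=O`, where on the path does the transition state lie, and how high is the barrier?

Start from the structure with its labels, `C[NH:9][CH2:8][NH:6][O:4][CH:5]=O`. N9 is a secondary amine nitrogen that carries a methyl group and is joined to the methylene carbon C8. C8 is joined to N6, which bears one hydrogen and the oxygen O4. O4 carries the formyl carbon C5, whose other oxygen is the carbonyl oxygen. The products tell which bonds must change. N9-C5 forms, and this puts the formyl group on the amine nitrogen. C8-N9 breaks and C5-O4 breaks, and these cut the chain into two molecules. C8-N6 rises to a double bond in the fragment that keeps O4. The reacting atoms N9, C8, N6, O4 and C5 form a ring of five atoms at the transition state.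

What would one expect from the structures alone? The forecaster reasoned that the lone pair of N9 could reach C5 through this ring with ease. It reasoned that the addition of N9 to C5 would start the change, and that the two cleavages would come behind it once C5 had become tetrahedral. The forecaster thought that O4 should leave readily because it sits on nitrogen, and that the electrons set free there would push N9 off C8. The forecaster assumed that a tetrahedral intermediate would not exist as a minimum, so it expected a single transition state with addition and then fragmentation as two stages. The transition state was expected to sit midway on the path. For the barrier the forecaster argued that the missing proton relay should raise the cost, while the leaving oxygen and the ring geometry should offset a part of it.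

Now the path itself. Two conventions are needed. On energies, barriers are counted from the minimum at the reactant end of the path; unless something else is named they are given in electronic energy, in the gas phase, at B3LYP-D3(BJ)/def2-SVP. On bonds, by bond order is meant the Wiberg bond order in the IAO basis.

Where is the top of the path, and where do the three bonds of the ring stand there? The calculation finds that at 59% of the stretch of the path in which the bonds change the electronic energy at B3LYP-D3(BJ)/def2-SVP in the gas phase is 42.2 kcal/mol above the minimum at the reactant end of the path, with N9-C5 at 1.49 Å (bond order 0.91), C8-N9 at 1.94 Å (0.48), C5-O4 at 1.92 Å (0.40). This point is the transition state. At the geometry's own level the climb comes out as a barrier of 42.2 kcal/mol in electronic energy above the minimum at the reactant end of the path at B3LYP-D3(BJ)/def2-SVP in the gas phase. A single point on the same geometry gives a barrier of 44.5 kcal/mol in electronic energy above the minimum at the reactant end of the path at ωB97M-V/def2-TZVP//B3LYP-D3(BJ)/def2-SVP in the gas phase. As to the height, the blind forecast of 28.0 kcal/mol for the barrier in electronic energy above the minimum at the reactant end of the path at B3LYP-D3(BJ)/def2-SVP in the gas phase came out 14.2 kcal/mol too low.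

How far along is that top? The blind forecast that the transition state would be central does not hold: judged by how far the bond changes have come, the transition state is late.

Next look at the pair of bonds at C5, the new one to N9 and the old one to O4. Regarding their sequence, the forecast that N9-C5 would change before C5-O4 along the path has the numbers leaning in its favour: they put N9-C5 ahead at the transition state, though not by enough on every measure for a firm call.

The course of the bond changes as a whole is the next thing to ask about. The forecast that the path would run in two stages does not hold: along the path the bonds change in one stage.

What remains is the product end, where the two fragments should be looked at for the distances across the former ring. In the computed path, at 99% of the stretch of the path in which the bonds change the electronic energy at B3LYP-D3(BJ)/def2-SVP in the gas phase is 17.4 kcal/mol above the minimum at the reactant end of the path, with N9-C5 at 1.37 Å (bond order 1.20), C8-N9 at 2.71 Å (0.03), C5-O4 at 2.43 Å (0.05).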